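`[Au+:4]<-1(<-[C:1](c2c([NH2:3])c(ccc2)C2=NN(C(=O)C3CCCCC3)C(C)(C)S2)#[C:2]1C)<-[C:5]1N(CCN1c1c(cc(cc1C)C)C)c1c(cc(C)cc1C)C`

The thiadiazoline ring, with its cyclohexanecarbonyl group on nitrogen and its dimethyl carbon beside sulfur, stays attached to the benzene ring throughout this step, and C5 stays bonded to Au4: `[Au+:4]<-1(<-[C:1](c2c([NH2:3])c(ccc2)C2=NN(C(=O)C3CCCCC3)C(C)(C)S2)#[C:2]1C)<-[C:5]1N(CCN1c1c(cc(cc1C)C)C)c1c(cc(C)cc1C)C>>[Au:4]([C:1]1c2cccc(c2[NH2+:3][C:2]=1C)C1=NN(C(=O)C2CCCCC2)C(C)(S1)C)<-[C:5]1N(c2c(cc(C)cc2C)C)CCN1c1c(C)cc(C)cc1C`.

A neural network potential named OrbMol v2 provided geometries and energies. At the start Au4 carries a dimesityl imidazolidinylidene carbene. What happens here is the closure of a five-membered ring by a neighbouring heteroatom on a gold-bound alkyne. On the benzene ring, the carbon bearing the amine nitrogen N3 stands between the carbon bearing C1 and the carbon bearing the thiadiazoline ring. C1 and C2 form the alkyne, C2 carries a methyl group, and gold holds this alkyne side-on in the drawing of the start. As drawn, C2-N3 forms, and Au4-C2 breaks. The product frame is an indole in which C1 holds gold, C2 holds the methyl group, and N3 keeps its hydrogens. The drawing places the formal positive charge on Au4 at the start and on N3 at the end. The whole carries a single positive charge in all, and the counterion was left out. This is one step of the cycle, from a complex taken as formed.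

The drawing leaves several matters open. How far from C2 does N3 stand when the system reaches the saddle point? How much of the contact between gold and C2 survives there? Does gold settle onto C1 before the ring is complete, and how far does the alkyne stretch on the way? What angle does the carbene carbon make through gold to C1 once the new ring stands? And what does the passage cost in energy?

At the top of the barrier C2-N3 is 2.27 Å, in the final form 1.51 Å. At the top of the barrier Au4-C2 stands at 2.67 Å; it is 2.24 Å in the starting form and 3.07 Å in the final form. Au4-C1 is 2.24 Å in the starting form, 2.08 Å at the top of the barrier and 2.04 Å in the final form. The angle Au4-C1-C2 goes from 74° through 103° at the top of the barrier to 129°. C1-C2 runs from 1.23 Å in the starting form to 1.26 Å at the top of the barrier and to 1.33 Å in the final form. The angle C5-Au4-C1 moves from 178° at the top of the barrier to 175° in the final form.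

OrbMol v2 approximates ωB97M-V/def2-TZVPD; a small network taught at that level on similar steps corrected its electronic energies. The energies below belong to the drawn step, from the alkyne complex to the finished indole frame. Values are gas-phase electronic energy, counted from the first minimum. The passage requires a climb of 13.9 kcal/mol to the saddle point. A single starting conformer underlies the barrier. The end lies 7.8 kcal/mol below the start. The electronic energies hold no zero-point energy.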